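`CCC[C:4]#[N+:9][CH-:8][C:6]1=[C:1]([CH3:5])CCC1>>CCC/[CH:4]=[N:9]/[CH:8]=[C:6]1/CCC[C:1]1=[CH2:5]`

`FC(F)(F)[C:4]#[N+:9][CH-:8][C:6]1=[C:1]([CH3:5])CCC1>>FC(F)(F)/[CH:4]=[N:9]/[CH:8]=[C:6]1/CCC[C:1]1=[CH2:5]`

Taken from left to right as drawn, each of the two reactions is a [1,6] shift of hydrogen from a methyl group, cis to the dipole on the far carbon of the vinyl group, to the nitrile carbon of a C-vinyl nitrile ylide, giving a 2-azatriene.

The propyl member and the trifluoromethyl member share one labelled framework: the chain C4, N9, C8, C6 runs into a five-membered ring at C6, and C1, the ring neighbour of C6, carries the methyl carbon C5, which holds H5. On the left-hand side of each reaction stands the nitrile ylide: C4 is the nitrile carbon, N9 bears the positive formal charge, C8 bears the negative one, and a ring double bond joins C6 to C1. On the right-hand side stands the azatriene, drawn with no formal charges. The right-hand side has a bond that the left-hand side lacks, as C4-H5 forms, and C5-H5 breaks. C5-C1 rises to a double bond, which makes C5 an exocyclic methylene end. C6-C8 rises to a double bond, and C1-C6 drops to a single bond. The carbon-nitrogen triple bond of the left-hand side stands as a double bond on the right-hand side. The one group that is changed is the substituent on C4: a propyl group in the propyl member, a trifluoromethyl group in the trifluoromethyl member. On each side it sits directly on C4, an atom whose bonds change.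

Neither the kind of energy nor the medium changes: each number is an electronic reaction energy in the gas phase; which member has the lower, that is the more negative, reaction energy is said only for differences above 1.0 kcal/mol; structures are not part of the comparison: reactants and products are those optimised at B3LYP-D3(BJ)/def2-SVP for both levels; both reaction energies are defined alike: the difference between the reactant and the product, each at its lowest located minimum, with the left-hand side subtracted.

The propyl member has a reaction energy of -20.0 kcal/mol at B3LYP-D3(BJ)/def2-SVP, the trifluoromethyl member one of -20.8 kcal/mol; neither is named as the lower, since 0.8 kcal/mol is too close to call.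

At ωB97M-V/def2-TZVP the reaction energy of the propyl member is -23.8 kcal/mol and that of the trifluoromethyl member -22.6 kcal/mol; the propyl member's reaction energy is the lower of the two, by 1.2 kcal/mol.

On paper, the trifluoromethyl member's reaction forwards and the propyl member's backwards add up to an exchange, whose energy is the trifluoromethyl member's reaction energy less the propyl member's.

On going from B3LYP-D3(BJ)/def2-SVP to ωB97M-V/def2-TZVP the reaction energy of the propyl member shifts by -3.8 kcal/mol, the one of the trifluoromethyl member by -1.8 kcal/mol; with its sign, the difference is -0.8 kcal/mol before and +1.2 kcal/mol after the change, 2.0 kcal/mol apart.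

The count for this class covers 123 pairs built from 113 reactions: this change of level shifts a reaction energy by 3.7 kcal/mol and the difference within a pair by 0.7 kcal/mol, median sizes; in eight pairs out of ten the difference changes by at most 1.2 kcal/mol; ranking is possible at B3LYP-D3(BJ)/def2-SVP for 88 pairs: at ωB97M-V/def2-TZVP the ranking comes out the same in 69, opposite in none, too close to call in 19; the pairs counted for the class include this pair.

Given a further pair from this class, take the difference at ωB97M-V/def2-TZVP to be its value at B3LYP-D3(BJ)/def2-SVP: within 1.2 kcal/mol of that value eight times out of ten; of the 88 ranked pairs the ranking survives in 69; one reaction energy alone shifts by 3.7 kcal/mol in the median, at least double the 0.7 kcal/mol of a difference; the accuracy of either level is not what these counts test.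

The rule, applied to this pair, misses by 2.0 kcal/mol, outside the 1.2 kcal/mol allowed; the call is too close at B3LYP-D3(BJ)/def2-SVP; at ωB97M-V/def2-TZVP the lower reaction energy belongs to the propyl member.

How often such an estimate holds was counted on some computed cases of the class; for further cases it may hold less often.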